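`O=[C:5]1[CH2:8][C@@H:2](c2cccc(Cl)c2)[O:4]1>>O=[C:5]=[CH2:8].Clc1cccc([CH:2]=[O:4])c1`

`CCC[C@H:2]1[CH2:8][C:5](=O)[O:4]1>>CCC[CH:2]=[O:4].O=[C:5]=[CH2:8]`

Read from left to right, both reactions drawn here are of one class: each is a [2+2] cycloreversion of a beta-lactone to a ketene and a carbonyl compound.

Common to the 3-chlorophenyl member and the propyl member is the core of the reactant, a beta-lactone: a four-membered ring of three carbons and one oxygen, with a carbonyl oxygen outside the ring. Around that ring, the carbonyl carbon C5 is bonded to the methylene carbon C8, C8 to the ring carbon C2, C2 to the ring oxygen O4, and O4 back to C5. In both reactions C8-C2 breaks and O4-C5 breaks, and no new bond forms. C8-C5 rises to a double bond, and C2-O4 rises to a double bond. The one group that is changed stands on C2, an atom that loses its bond to C8: the 3-chlorophenyl member carries there a benzene ring with chlorine at the meta position, the propyl member an unbranched chain of three carbons. C5, C8 and the carbonyl oxygen leave as ketene, the product common to both. The other product holds C2 and O4 as an aldehyde group, with the group on C2 still in place: an aromatic aldehyde from the 3-chlorophenyl member, butanal from the propyl member.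

Which barrier is the lower is said only for gaps over 1.0 kcal/mol; a barrier means, for both members, the height above the reactant at its lowest located minimum; the level B3LYP-D3(BJ)/def2-SVP and the gas phase hold for every barrier here; the geometries come from B3LYP-D3(BJ)/def2-SVP for both kinds of energy, the harmonic frequencies from the same level; 298.15 K and 1 atm, ideal gas, are the conditions of the free energies. In electronic energy, the 3-chlorophenyl member has a barrier of 46.4 kcal/mol and the propyl member one of 54.1 kcal/mol; the gap is 7.7 kcal/mol, and the lower barrier is the 3-chlorophenyl member's. For the 3-chlorophenyl member the barrier in free energy is 43.6 kcal/mol, for the propyl member it is 50.4 kcal/mol; the 3-chlorophenyl member's is the lower by 6.8 kcal/mol. The 3-chlorophenyl member's barrier moves by -2.8 kcal/mol from electronic energy to free energy, the propyl member's by -3.7 kcal/mol; the propyl member's barrier less the 3-chlorophenyl member's makes a gap of +7.7 kcal/mol before the change and of +6.8 kcal/mol after, a move of 0.9 kcal/mol. Over 170 counted pairs, made of 138 reactions of this class, a single barrier moves by a median of 3.4 kcal/mol, the gap of a pair by a median of 0.5 kcal/mol, signs left aside; eight of ten gaps keep within 0.8 kcal/mol; among the 129 pairs with a called gap in electronic energy the order is the same in free energy for 115, the other way round for none and too close to call for 14; the count holds this pair too. Turning to a further pair of the class, the gap in free energy is estimated as the gap in electronic energy, plus or minus 0.8 kcal/mol in eight cases of ten; a single barrier is another matter: its median move, 3.4 kcal/mol, is at least twice the gap's, 0.5 kcal/mol; these numbers leave aside how near the harmonic treatment comes to the truth. This pair's gap moves by 0.9 kcal/mol, beyond the 0.8 kcal/mol that eight of ten keep; the order of the two holds, with the 3-chlorophenyl member the lower in electronic energy as in free energy.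

How often such an estimate holds was counted on some computed cases of the class; for further cases it may hold less often.

With the geometries unchanged, a better level, ωB97M-V/def2-TZVP, gives electronic barriers of 53.6 kcal/mol for the 3-chlorophenyl member and 57.8 kcal/mol for the propyl member.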